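`C[Si](C)(C)[C:8](C)=[N+:6]=[N-:3].Br[C:9]#[CH:5]`

I start with what is drawn. C8 carries a methyl group and a trimethylsilyl group, and it is the carbon end of the diazo unit. N6 stands in the middle with a formal plus charge. N3 stands at the end with a formal minus charge. On the other partner, C9 carries bromine and C5 carries one hydrogen, and a triple bond joins those two carbons.

Here is the step: `C[Si](C)(C)[C:8](C)=[N+:6]=[N-:3].Br[C:9]#[CH:5]>>C[Si](C)(C)[C@:8]1(C)[N:6]=[N:3][C:9](Br)=[CH:5]1`.

The step drawn here, read from left to right, is a 1,3-dipolar cycloaddition of a diazo compound to an alkyne.

I read the changes off the drawing. C8-C5 forms. N3-C9 forms. The product holds a five-membered ring.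

What should this cost? The forecaster reasoned that the trimethylsilyl group would have to swing toward the forming ring. The forecaster expected a penalty for that on top of the intrinsic barrier. And what should it release? The forecaster reasoned that exchanging the triple bond and the cumulated pi system of the dipole for two sigma bonds and two localised double bonds would release energy. It thought the quaternary carbon would trim that release.

Now I need a number, and I fix the convention. Barriers are counted from the separated molecules; unless something else is named they are given in electronic energy, in the gas phase, at ωB97M-V/def2-TZVP//B3LYP-D3(BJ)/def2-SVP.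

The calculation arrives at a barrier of 13.6 kcal/mol in electronic energy above the separated molecules at ωB97M-V/def2-TZVP//B3LYP-D3(BJ)/def2-SVP in the gas phase. As for the barrier, the blind forecast of 15.0 kcal/mol for the barrier in electronic energy above the separated molecules at ωB97M-V/def2-TZVP//B3LYP-D3(BJ)/def2-SVP in the gas phase was 1.4 kcal/mol too high, which counts as a hit.

I go on one kind of energy at a time. Zero-point energy is the vibrational energy that a molecule keeps even at absolute zero. With that term in, I write down a barrier of 14.3 kcal/mol in electronic energy with zero-point energy above the separated molecules at ωB97M-V/def2-TZVP//B3LYP-D3(BJ)/def2-SVP in the gas phase.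

Enthalpy is my next stop, and there I have a barrier of 13.7 kcal/mol in enthalpy above the separated molecules at ωB97M-V/def2-TZVP//B3LYP-D3(BJ)/def2-SVP in the gas phase.

Then free energy. I note a barrier of 26.5 kcal/mol in free energy (harmonic, 1 atm) above the separated molecules at ωB97M-V/def2-TZVP//B3LYP-D3(BJ)/def2-SVP in the gas phase.

I turn to the low modes. The Grimme treatment leaves me with a barrier of 26.5 kcal/mol in free energy (low modes after Grimme, 1 atm) above the separated molecules at ωB97M-V/def2-TZVP//B3LYP-D3(BJ)/def2-SVP in the gas phase.

The standard state remains. I change it and take a barrier of 24.6 kcal/mol in free energy (low modes after Grimme, 1 M) above the separated molecules at ωB97M-V/def2-TZVP//B3LYP-D3(BJ)/def2-SVP in the gas phase.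

Now I hold the geometries fixed and change the level. On the geometries optimised at B3LYP-D3(BJ)/def2-SVP, the saddle point's and those of the minima on both sides, the barrier in electronic energy above the separated molecules in the gas phase comes to 9.9 kcal/mol at B3LYP-D3(BJ)/def2-SVP, 11.8 kcal/mol at M06-2X/6-31G(d), 15.3 kcal/mol at M06-2X/def2-TZVP, 11.3 kcal/mol at PBE0-D3(BJ)/def2-TZVP and 13.6 kcal/mol at ωB97M-V/def2-TZVP.

One question is left: where does the step lead?

The step has a -61.2 kcal/mol reaction energy in electronic energy between the minima at the two ends of the path at ωB97M-V/def2-TZVP//B3LYP-D3(BJ)/def2-SVP in the gas phase. The separate molecules show a -64.4 kcal/mol reaction energy in electronic energy between the separate, relaxed molecules of the two sides at ωB97M-V/def2-TZVP//B3LYP-D3(BJ)/def2-SVP in the gas phase. The blind forecast of -48.0 kcal/mol for the reaction energy in electronic energy between the separate, relaxed molecules of the two sides at ωB97M-V/def2-TZVP//B3LYP-D3(BJ)/def2-SVP in the gas phase was 16.4 kcal/mol too high.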